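Start with the groups at the reacting atoms, straight off the drawing: `[N-:3]=[N+:8]=[O:4].COC(=O)[C:5]#[C:1]C(F)(F)F>>COC(=O)[c:5]1[n:3][n:8][o:4][c:1]1C(F)(F)F`.

As drawn, from left to right, this step is a 1,3-dipolar cycloaddition of nitrous oxide to an alkyne.

On the left, `COC(=O)[C:5]#[C:1]C(F)(F)F` is the alkyne, with C1 and C5 as the two carbons of its triple bond. C1 carries the trifluoromethyl group. C5 carries the methyl ester group, attached through the ester's carbonyl carbon. The other molecule, `[N-:3]=[N+:8]=[O:4]`, is an open chain of three atoms in the order N3, N8, O4. The end atom N3 has a formal negative charge, the middle atom N8 has a formal positive charge, and the other end atom O4 has no formal charge.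

The right side holds one molecule, `COC(=O)[c:5]1[n:3][n:8][o:4][c:1]1C(F)(F)F`, a five-membered ring with no formal charges. Two bonds are new there. O4-C1 forms between the oxygen end of the chain and the carbon bearing the trifluoromethyl group. N3-C5 forms between the nitrogen end of the chain and the carbon bearing the ester group. As drawn, no bond between two atoms is gone. O4-N8, double on the left, drops to a single bond. C1-C5, a triple bond on the left, stands as a ring bond on the right.

Each reaction energy is the difference between the separate, relaxed molecules of the two sides: what the product side has, less what the reactant side has; in this class two molecules become one; energies, geometries and harmonic frequencies alike come from B3LYP-D3(BJ)/def2-SVP, gas phase; each species counts as an ideal gas at 1 atm, 298.15 K.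

The correction of this step is +15.1 kcal/mol: its reaction energy is -45.1 kcal/mol in electronic energy and -30.0 kcal/mol in free energy.

The entropy term alone comes to +13.6 kcal/mol: the product is one molecule where two moved and turned freely, and that motion is now vibration; zero-point energy and thermal enthalpy make up the other +1.5 kcal/mol of the correction.

For the 22,021 computed steps of whatever class in which two molecules become one, the largest with 28 non-hydrogen atoms, the corrections centre on a median of +18.1 kcal/mol, with four in five between +16.1 kcal/mol and +19.7 kcal/mol; without a class to go by, the estimate is the electronic reaction energy plus 18.1 kcal/mol, give or take 2.0 kcal/mol. The margin is too narrow for some kinds of joining, though, whose correction is only about 15 kcal/mol.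

In this class by itself 56 steps are counted: a median correction of +15.6 kcal/mol, with four in five from +14.5 kcal/mol to +16.6 kcal/mol; this step lies inside that range.

With the class known, add 15.6 kcal/mol to a further step's electronic reaction energy to get the one in free energy, with a margin of 1.1 kcal/mol, as far as that range reaches from the median; a margin here is on the correction alone, not on the reaction energy's own accuracy.

On this step, by the count of molecules alone, -45.1 kcal/mol plus 18.1 kcal/mol gives -27.0 kcal/mol, 3.0 kcal/mol from the computed -30.0 kcal/mol: outside the count's margin of 2.0 kcal/mol.

The class's rule, worked likewise: -45.1 kcal/mol plus 15.6 kcal/mol gives -29.5 kcal/mol, 0.5 kcal/mol from the computed -30.0 kcal/mol, inside the class's margin of 1.1 kcal/mol; on this step the class's rule is the closer of the two.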